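The reactant `C[Si](C)(C)c1cnc[c:6]([N:4]=[N+:2]=[N-:5])[n:3]1` is a six-membered ring with two ring nitrogens. The azide group sits on C6: N4 is its attached nitrogen, N2 its middle nitrogen and N5 its terminal nitrogen. N3 is the ring atom next to C6, and on the other side of N3 stands the ring carbon that bears the trimethylsilyl group. The reaction as drawn is `C[Si](C)(C)c1cnc[c:6]([N:4]=[N+:2]=[N-:5])[n:3]1>>C[Si](C)(C)c1cnc[c:6]2[n:4][n:2][n:5][n:3]12`. As drawn, from left to right, this step is an azide-tetrazole ring closure. One bond is drawn as new: N3-N5 forms, and no bond breaks. The product holds a five-membered ring of four nitrogens and one carbon, fused to the six-membered ring.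

From these structures the forecaster reasoned that the barrier would come chiefly from bending the azide unit. It would also come from bringing the terminal nitrogen toward the ring nitrogen before the new ring gained its stabilization. The azide should pay for losing its own electronic stabilization. The six-membered ring should give up some of its own as well. The forecaster assumed that no polar medium would favour the fused product. The forecaster expected the two ends to lie close, with the fused product slightly above the azide. That placing should come from contact between the trimethylsilyl group and N5, and from the electron-poor ring.

What follows is electronic energy at ωB97M-V/def2-TZVP on geometries from B3LYP-D3(BJ)/def2-SVP in the gas phase, with each barrier counted from the reactant at its lowest located minimum, wherever nothing else is named. For the ring closure the calculation finds an 18.9 kcal/mol barrier at ωB97M-V/def2-TZVP//B3LYP-D3(BJ)/def2-SVP in the gas phase, in electronic energy, above the reactant at its lowest located minimum. The blind forecast of 25.0 kcal/mol for the barrier in electronic energy above the reactant at its lowest located minimum at ωB97M-V/def2-TZVP//B3LYP-D3(BJ)/def2-SVP in the gas phase came out 6.1 kcal/mol too high.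

Beside this bare electronic figure stand the other kinds of energy in which the same saddle point can be quoted. Next comes an 18.5 kcal/mol barrier at ωB97M-V/def2-TZVP//B3LYP-D3(BJ)/def2-SVP in the gas phase, in electronic energy with zero-point energy, above the reactant at its lowest located minimum. The enthalpy of activation is the enthalpy difference between saddle point and reactant: the electronic difference plus zero-point energy, the thermal energy of motion and the pressure-volume term. Here the saddle point stands at a 17.9 kcal/mol barrier at ωB97M-V/def2-TZVP//B3LYP-D3(BJ)/def2-SVP in the gas phase, in enthalpy, above the reactant at its lowest located minimum. Free energy brings a 19.5 kcal/mol barrier at ωB97M-V/def2-TZVP//B3LYP-D3(BJ)/def2-SVP in the gas phase, in free energy (harmonic, 1 atm), above the reactant at its lowest located minimum. The treatment of the low modes brings a 19.2 kcal/mol barrier at ωB97M-V/def2-TZVP//B3LYP-D3(BJ)/def2-SVP in the gas phase, in free energy (low modes after Grimme, 1 atm), above the reactant at its lowest located minimum. The standard state comes next, with a 19.5 kcal/mol barrier at ωB97M-V/def2-TZVP//B3LYP-D3(BJ)/def2-SVP in the gas phase, in free energy (harmonic, 1 M), above the reactant at its lowest located minimum and a 19.2 kcal/mol barrier at ωB97M-V/def2-TZVP//B3LYP-D3(BJ)/def2-SVP in the gas phase, in free energy (low modes after Grimme, 1 M), above the reactant at its lowest located minimum.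

What remains is where the step leads. The closure ends with a -8.7 kcal/mol reaction energy at ωB97M-V/def2-TZVP//B3LYP-D3(BJ)/def2-SVP in the gas phase, in electronic energy, between the minima at the two ends of the path. The step also shows a -8.7 kcal/mol reaction energy at ωB97M-V/def2-TZVP//B3LYP-D3(BJ)/def2-SVP in the gas phase, in electronic energy, between the reactant and the product, each at its lowest located minimum. A further figure is a -3.1 kcal/mol reaction energy at B3LYP-D3(BJ)/def2-SVP in the gas phase, in electronic energy, between the minima at the two ends of the path. The blind forecast of 1.0 kcal/mol for the reaction energy in electronic energy between the reactant and the product, each at its lowest located minimum at ωB97M-V/def2-TZVP//B3LYP-D3(BJ)/def2-SVP in the gas phase came out 9.7 kcal/mol too high.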